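Notes to self on `CC([CH3:2])/[CH:1]=[C:9]1/CO1>>C[C@@H]1[CH2:2][C@@:9]2(CO2)[CH2:1]1`. On seeing the structures, the forecaster thought of a tight four-atom hydrogen shift joined to a ring closure. It reasoned that such an arrangement would lack a well-aligned orbital array. The forecaster argued that the hydrogen would sit away from a linear transfer geometry, so that both partial bonds to hydrogen should be stretched, and a high barrier was expected on those grounds. The forecaster judged that the groups would give no help: the hydrogen would come from an unactivated methyl group, and the three-membered oxygen ring was expected neither to stabilise a developing charge nor to give anything back on closure. The forecaster reasoned that the four-membered product ring would leave the two sides near each other in energy, so that the transition state should be central. The forecaster pictured the hydrogen shared almost evenly between its two carbons. It thought that the bond to the receiving carbon would be the slightly shorter of the two, since the closing carbon-carbon bond should pull the ends toward each other.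

Now what I can read off the drawings myself. The reactant is `CC([CH3:2])/[CH:1]=[C:9]1/CO1`, and the product is `C[C@@H]1[CH2:2][C@@:9]2(CO2)[CH2:1]1`. C2 is a methyl carbon of the isopropyl group, and that group hangs on the alkene carbon C1. C9 is the other alkene carbon and belongs to the three-membered ring with the oxygen. Between the two drawings C2-H2 breaks. C1-H2 forms. C9-C2 forms, and that closes a four-membered carbon ring made of C1, C9, C2 and the carbon that bears the methyl group. C1-C9 drops to a single bond. C9 is then a spiro carbon shared by both small rings. The reacting atoms C2, H2, C1 and C9 make a ring of four at the saddle point.

Geometry of that saddle point comes next. For reference, the calculation gives a C2-H2 distance of 1.10 Å in the reactant as the data set optimised it. In the product it gives a C1-H2 distance of 1.10 Å in the product as the data set optimised it and a C9-C2 distance of 1.53 Å. At the saddle point the calculation gives 1.38 Å for C2-H2 and 1.61 Å for C1-H2 and 2.01 Å for C9-C2 at the transition state. On the two bonds to hydrogen: C1-H2 at the transition state, 1.61 Å, is longer than C2-H2, 1.38 Å. The mode that goes with this geometry has a single imaginary frequency of 1623i cm-1.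

A note on definitions for the electronic side: by bond order is meant the Wiberg bond order in the IAO basis, by charge the IAO charge, at B3LYP-D3(BJ)/def2-SVP on the data set's geometries. The calculation gives C2-H2 with a bond order of 0.44 at the transition state and C1-H2 with a bond order of 0.38. For the carbon-carbon pair it gives C9-C2 with a bond order of 0.51 and C1-C9 with a bond order of 1.26. On how far each has come: C2-H2 stands at 54% of its change in bond order, and C1-H2 stands at 40% of its change in bond order. For the ring-closing bond, C9-C2 stands at 51% of its change in bond order. On the breaking bond and the ring-closing bond: C2-H2 and C9-C2 are about equally far along at the transition state. As an average, the three forming and breaking bonds have made 49% of their change in bond order on average at the transition state. The charges on the hydrogen are worth keeping too: the calculation gives a charge of 0.13 e on H2 in the reactant as the data set optimised it and a charge of 0.18 e on H2 at the transition state.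

Convention for the energies: barriers are counted from the reactant as the data set optimised it; unless something else is named they are given in enthalpy, in the gas phase, at B97-D3/def2-mSVP. Bond orders, charges and any energy named at B3LYP-D3(BJ)/def2-SVP are ours, on the geometries of the data set of Grambow, Pattanaik and Green; the energies at B97-D3/def2-mSVP are that set's own; it checked that the motion of the imaginary mode fits the bonds that change, and it reports no path followed down from the saddle point. The data set lists this step in the opposite direction: the side told here as the reactant is the one that it lists as the product, and the barrier told here is counted from the data set's own energies of the saddle point and of that side. For the climb the calculation gives a barrier of 112.5 kcal/mol in enthalpy at B97-D3/def2-mSVP in the gas phase (above the reactant as the data set optimised it). For the way back it gives a reverse barrier of 114.2 kcal/mol in enthalpy at B97-D3/def2-mSVP in the gas phase (above the product as the data set optimised it). Between the two sides the calculation gives a reaction energy in enthalpy at B97-D3/def2-mSVP in the gas phase (between the two sides as the data set optimised them) that comes to -1.7 kcal/mol.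

Item by item, then. On the barrier: the blind forecast of 65.0 kcal/mol for the barrier in enthalpy at B97-D3/def2-mSVP in the gas phase (above the reactant as the data set optimised it) came out 47.5 kcal/mol too low. On the position of the saddle point: the blind forecast that the transition state would be central holds: the transition state is central. On the breaking bond: the blind forecast of 1.45 Å for C2-H2 at the transition state came out 0.07 Å too long, which counts as a hit. On the forming bond to hydrogen: the forecast of 1.40 Å for C1-H2 came out 0.21 Å too short.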